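Let's begin with the bonds you have to make and break in this step: `C[C:7](O)=[O:3].C#[C:2][CH:5](C)[CH3:1]>>C[CH:5]=[CH2:1].C#[C:2][C:7](C)(O)[OH:3]`. Read the labels with me. What has to form? C2-C7 forms, and H1-O3 is a new bond. What has to go? C5-C2 breaks, and C1-H1 breaks. In the same step C5-C1 rises to a double bond and C7-O3 drops to a single bond.

What does that look like in the drawing? The alkyne carbon C2 is bonded to C5 on the left and to C7 on the right, and C7 is the carbon of the acid's carbonyl group. H1 is bonded to the methyl carbon C1 on the left and to the carbonyl oxygen O3 on the right. One product is `C=CC`, the other `C#CC(C)(O)O`.

The calculation locates a saddle point for this step, and there the reacting atoms C2, C7, O3, H1, C1 and C5 form a ring of six atoms. That saddle point and the minima on both sides were optimised at B3LYP-D3(BJ)/def2-SVP. Every other level in this case is a single point on those geometries.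

So how high is this saddle point? And how far does the number differ from level to level? Barriers are counted from the separated molecules; unless something else is named they are given in electronic energy, in the gas phase, at B3LYP-D3(BJ)/def2-SVP. Take the shifts before the barriers. In electronic energy in the gas phase, the change from B3LYP-D3(BJ)/def2-SVP to M06-2X/def2-TZVP//B3LYP-D3(BJ)/def2-SVP raises the barrier, counted from the separated molecules, by 9.3 kcal/mol. Now for ωB97M-V/def2-TZVP: in electronic energy in the gas phase, the change from B3LYP-D3(BJ)/def2-SVP to ωB97M-V/def2-TZVP//B3LYP-D3(BJ)/def2-SVP raises the barrier, counted from the separated molecules, by 11.0 kcal/mol.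

What are the barriers themselves? Take them in the same order of levels: with the saddle point and the minima on both sides kept as optimised at B3LYP-D3(BJ)/def2-SVP, the barrier in electronic energy above the separated molecules in the gas phase comes to 77.3 kcal/mol at B3LYP-D3(BJ)/def2-SVP, 86.6 kcal/mol at M06-2X/def2-TZVP and 88.3 kcal/mol at ωB97M-V/def2-TZVP.

Now turn to the two sides of the equation. What separates them in energy? For the geometry's own level you have a reaction energy in electronic energy between the separate, relaxed molecules of the two sides at B3LYP-D3(BJ)/def2-SVP in the gas phase that comes to 36.2 kcal/mol. Next to it stands a reaction energy in electronic energy between the separate, relaxed molecules of the two sides at M06-2X/def2-TZVP//B3LYP-D3(BJ)/def2-SVP in the gas phase that comes to 32.9 kcal/mol. And the remaining level gives a reaction energy in electronic energy between the separate, relaxed molecules of the two sides at ωB97M-V/def2-TZVP//B3LYP-D3(BJ)/def2-SVP in the gas phase that comes to 33.9 kcal/mol.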